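Start with what sits on the reacting atoms in `FC(F)[C:9]#[N+:6][S-:8].C1C[C:2](=[O:3])CCO1>>FC(F)[C:9]1=[N:6][S:8][C:2]2(CCOCC2)[O:3]1`. On the left stands the nitrile sulfide `FC(F)[C:9]#[N+:6][S-:8]`. Its C9 carries a difluoromethyl group: one carbon with two fluorine atoms and a hydrogen. That is the only substituent on the three-atom chain C9, N6, S8. N6 stands in the middle with a formal positive charge and a triple bond to C9, and S8 stands at the outer end with a formal negative charge and no other neighbour. The partner is the ketone `[O:3]=[C:2]1CCOCC1`, a six-membered ring with one ring oxygen. In it, C2 is the carbonyl carbon and holds O3 by a double bond. C2 has a methylene group on each side, and each of these leads through a second methylene group to the ring oxygen, which stands opposite C2. O3 has C2 as its only neighbour.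

As drawn, from left to right, this step is a 1,3-dipolar cycloaddition of a nitrile sulfide to a carbonyl group.

The drawing pairs the ends crosswise: C9 goes to the carbonyl oxygen, and S8 goes to the carbonyl carbon. C9-O3 forms as a new bond, and S8-C2 forms as a new bond. C9-N6 drops to a double bond, and O3-C2 drops to a single bond. One molecule of each partner gives one product, `FC(F)[C:9]1=[N:6][S:8][C:2]2(CCOCC2)[O:3]1`, with every atom kept. This product holds a new five-membered ring. Going round it, one meets C9, N6, S8, C2 and O3. C2 now belongs to this ring and to the ring of the ketone, which makes the product a spiro compound. C2 carries four single bonds: to S8, to O3 and to its two methylene groups. C9 keeps the difluoromethyl group, which sits outside the new ring, and has O3 on one side and N6 on the other. S8 now has two neighbours, N6 and C2, and the formal charges on N6 and S8 are gone from the drawing. All the changes of bonding lie among those five ring atoms.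

Counted from the complex of the two partners, the energies are electronic, at B3LYP-D3(BJ)/def2-SVP in the gas phase; how far a bond has come is measured by the share made of its change in Wiberg bond order from end to end of the path. The barrier comes to 15.6 kcal/mol, the reaction energy to -24.9 kcal/mol. At the saddle point C9-O3 measures 1.93 Å (bond order 0.31) and S8-C2 measures 2.65 Å (bond order 0.31). At the saddle point the two forming bonds have come 32% of their way on the mean; its class, 56 steps computed alike, has a median of 32%, with eight of ten from 29% to 34%: this step lies inside that span. Halved at the median of their reaction energies, -23.5 kcal/mol, these steps show a median of 31% at the saddle points of the more downhill half and of 32% in the other half: within a point of each other: in this class the two halves do not part; this step is of the more downhill half. Its class beside two others computed alike, in the order of their median reaction energies; each gives that median and the median of how far the bonds have come at the saddle points: a 1,5-electrocyclisation of a C-vinyl azomethine ylide, 95 steps: -40.9 kcal/mol, 31%; this step's class, 56 steps: -23.5 kcal/mol, 32%; a 1,3-dipolar cycloaddition of nitrous oxide to an alkene, 76 steps: +0.9 kcal/mol, 42%. Eight of ten or more of the steps of this step's class keep within 3 points of its median; allow for as much on a next step of the class. B3LYP-D3(BJ)/def2-SVP puts this step's reaction energy too high: on the same geometries ωB97M-V/def2-TZVP gives -36.0 kcal/mol. At ωB97M-V/def2-TZVP the median reaction energy for this step's class would be about -36 kcal/mol in place of -23.5 kcal/mol. At ωB97M-V/def2-TZVP the median reaction energy for the 1,3-dipolar cycloaddition of nitrous oxide to an alkene would be about -5 kcal/mol in place of +0.9 kcal/mol, so over half of the steps counted for it are downhill, not uphill.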